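The bonds to make and break stand in `N[CH:2]([NH2:7])[CH:8](O)[CH:4]=[CH2:5]>>O/[CH:8]=[CH:4]/[CH3:5].[H]/[N:7]=[CH:2]\N`. C5-H7 forms. N7-H7 breaks. C8-C2 breaks. The steps of one class all share one pattern of changing bonds between the same elements; in this step a carbon-hydrogen bond forms, a carbon-carbon bond breaks, a hydrogen-nitrogen bond breaks, a carbon-carbon single bond becomes a double bond, a carbon-nitrogen single bond becomes a double bond and a carbon-carbon double bond becomes a single bond; the members are steps that start from one molecule, taken from two public data sets and computed anew. The class takes in which changing bonds share an atom and leaves out all else in a structure; in size the members go up to 10 non-hydrogen atoms.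

The reactant is one open chain of four carbons. Its one carbon-carbon double bond is C4-C5, at the end of the chain, and C5 is a methylene end with two hydrogens. C4 carries one hydrogen and is joined to C8. C8 carries a hydroxyl group and one hydrogen, and is joined to C2. C2 carries one hydrogen and two amino groups, and N7 is the nitrogen of one of them. H7 is one of the two hydrogens on N7. At the saddle point the reacting atoms form a ring of six atoms: C5, C4, C8, C2, N7 and H7. Three bonds change order: C2-N7 rises to a double bond, C8-C4 rises to a double bond and C4-C5 drops to a single bond. The step gives two molecules. One is the enol `[CH3:5]/[CH:4]=[CH:8]/O`, with the hydroxyl group on a carbon of the new double bond and C5 now a methyl carbon bearing the former H7. The other is formamidine `[H]/[N:7]=[CH:2]\N`, in which N7 is an imine nitrogen bearing one hydrogen and C2 bears the amino group.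

Barriers from the minimum at the reactant end of the path, in electronic energy, in the gas phase, on geometries optimised at B3LYP-D3(BJ)/def2-SVP. This step's barrier reads 42.6 kcal/mol at M06-2X/def2-TZVP and 44.7 kcal/mol at ωB97M-V/def2-TZVP, a move by +2.1 kcal/mol. Over 62 steps of the class, computed alike, that change has a median of +1.4 kcal/mol; its middle eight tenths run from -0.2 kcal/mol to +2.1 kcal/mol: this step lies at the upper edge of that span. The class's median move, +1.4 kcal/mol, is smaller than the allowance, so it is the allowance that counts; what carries over to a next step computed alike is the barrier at M06-2X/def2-TZVP plus the class's median, with an allowance of 1.6 kcal/mol, as an estimate of the barrier at ωB97M-V/def2-TZVP: eight of ten or more of the counted steps lay inside. Left as it stands, this step's 42.6 kcal/mol at M06-2X/def2-TZVP lies 2.1 kcal/mol from its barrier at ωB97M-V/def2-TZVP; once the median is added the distance is 0.7 kcal/mol (the sum: 44.0 kcal/mol): within the allowance. The 62 steps counted include this step.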